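`C[CH:3]=[C:1]=O.COC(=O)OC[CH:5]=[O:4]>>COC(=O)OC[C@@H:5]1[C@@H:3](C)[C:1](=O)[O:4]1`

`O=[C:1]=[CH:3]F.COC(=O)OC[CH:5]=[O:4]>>COC(=O)OC[C@H:5]1[C@H:3](F)[C:1](=O)[O:4]1`

The two reactions shown share their class: either one, taken from left to right as drawn, is a [2+2] cycloaddition of a ketene with a carbonyl compound to a beta-lactone.

The methyl member and the fluoro member differ at one place: a methyl group on C3 in the one, a fluorine atom on C3 in the other. The left-hand side of each reaction holds two separate molecules. One is a ketene, with C3 double-bonded to C1 and C1 double-bonded to an oxygen atom. The other is an aldehyde, common to both members, with C5 as its carbonyl carbon and O4 as its carbonyl oxygen; a methyl carbonate group is attached to C5 through a methylene group. The right-hand side of each reaction holds one molecule, a beta-lactone, whose four-membered ring consists of C1, C3, C5 and O4. Two bonds stand on the right-hand side that the left-hand side lacks: C3-C5 forms, and C1-O4 forms. Both drawn double bonds between ring atoms are gone: C3-C1 drops to a single bond, and C5-O4 drops to a single bond. The changed group stands on C3 itself on each side, an atom whose bonds change; on the right-hand side that atom is a ring carbon bonded to C1 and C5.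

For both members the reaction energy is taken between the separate, relaxed molecules of the two sides, right-hand side less left-hand side; the four numbers rest on the structures optimised at B3LYP-D3(BJ)/def2-SVP; a difference of 1.0 kcal/mol or less is too close to call; above that, the lower reaction energy is the more negative or less positive one; gas phase and electronic energy are common to the four reaction energies. The methyl member's reaction energy at B3LYP/def2-SVP amounts to -30.7 kcal/mol, the fluoro member's to -41.6 kcal/mol; the difference comes to 10.9 kcal/mol, and the lower value belongs to the fluoro member. At B3LYP-D3(BJ)/def2-SVP the reaction energy of the methyl member is -35.8 kcal/mol and that of the fluoro member -45.6 kcal/mol: a difference of 9.8 kcal/mol, and the fluoro member lies lower. The difference, the fluoro member's reaction energy less the methyl member's, is what a formal exchange would cost or give: the fluoro member's reaction forwards together with the methyl member's backwards. The step from B3LYP/def2-SVP to B3LYP-D3(BJ)/def2-SVP changes the reaction energy of the methyl member by -5.1 kcal/mol and that of the fluoro member by -4.0 kcal/mol; that takes the difference from -10.9 kcal/mol to -9.8 kcal/mol: a change of 1.1 kcal/mol. Within the class (461 counted pairs from 357 reactions), a reaction energy shifts by 5.4 kcal/mol in the median, a difference by 0.9 kcal/mol (sizes only); eight in ten differences change by 1.5 kcal/mol at most; a lower member is named at B3LYP/def2-SVP in 396 pairs; at B3LYP-D3(BJ)/def2-SVP that member stays lower in 379, gives way in none, and the call is too close in 17; that count includes this pair. In the case of one more pair from this class, no correction is applied: the difference at B3LYP/def2-SVP is taken over at B3LYP-D3(BJ)/def2-SVP, and eight times out of ten that misses by 1.5 kcal/mol or less; of the 396 ranked pairs the ranking survives in 379; single reaction energies are shifted at least twice as much, 5.4 kcal/mol against 0.9 kcal/mol in the median; the 1.5 kcal/mol reflects how the differences scatter, not how accurate either level is. Carried over unchanged, this pair's difference would be off by 1.1 kcal/mol, within the 1.5 kcal/mol allowed; the fluoro member stays the lower member, at B3LYP/def2-SVP and at B3LYP-D3(BJ)/def2-SVP.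

How often such an estimate holds was counted on some computed cases of the class; for further cases it may hold less often.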